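What has to be made and broken in `C[CH2:1][NH:8][CH:4](O)O>>C/[CH:1]=[NH+:8]\[C-:4](O)O.[H][H]`, and what does the calculation give for the barrier of this step?

The bond to make is H1-H4, and the bonds to break are C4-H4 and C1-H1. The steps of one class all share one pattern of changing bonds between the same elements; in this step a hydrogen-hydrogen bond forms, two carbon-hydrogen bonds break and a carbon-nitrogen single bond becomes a double bond; the members are steps that start from one molecule, taken from two public data sets and computed anew. The class takes in which changing bonds share an atom and leaves out all else in a structure; in size the members go up to 7 non-hydrogen atoms.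

The reactant `C[CH2:1][NH:8][CH:4](O)O` is one neutral open chain of six non-hydrogen atoms. C1 is a methylene carbon: it bears a methyl group, the hydrogen H1, a second, unnamed hydrogen, and N8. N8 is an amine nitrogen with one hydrogen of its own, bonded to C1 and C4. C4 bears two hydroxyl groups and H4. The two hydrogens that are lost sit on the two carbons flanking N8, one on each side. Along the chain, H1, C1, N8, C4 and H4 make a path of five atoms, with H1 and H4 at its ends.

Two molecules stand on the product side. One is the hydrogen molecule `[H][H]`, made of H4 and H1. The other is `C/[CH:1]=[NH+:8]\[C-:4](O)O`: C1-N8 rises to a double bond, C1 now bears one hydrogen beside its methyl group, N8 carries a formal positive charge, and C4, bare of hydrogen, carries a formal negative charge. The methyl group and C4 are drawn on the same side of that double bond.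

Barriers from the minimum at the reactant end of the path, in electronic energy, in the gas phase, on geometries optimised at B3LYP-D3(BJ)/def2-SVP. The barrier of this step: 74.9 kcal/mol at B3LYP-D3(BJ)/def2-SVP; 84.5 kcal/mol at ωB97M-V/def2-TZVP; the move, +9.6 kcal/mol. In its class, 49 steps computed alike, the same change comes to +8.4 kcal/mol in the median and to between +6.3 kcal/mol and +10.4 kcal/mol in eight of ten: this step lies inside that span. For a next step of this class computed alike, add the class's median to its barrier at B3LYP-D3(BJ)/def2-SVP and allow 2.1 kcal/mol either way for the barrier at ωB97M-V/def2-TZVP: the sum lay that near in eight of ten or more of the steps counted. Taken as it is, this step's barrier at B3LYP-D3(BJ)/def2-SVP misses the one at ωB97M-V/def2-TZVP by 9.6 kcal/mol; with the median added the sum reads 83.3 kcal/mol and misses by 1.2 kcal/mol: within the allowance. This step belongs to the 49 steps counted.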